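A: Begin with what the forecaster could see. It had the two drawn structures, the list of bonds that change, the method and the medium. It had no energy, no distance and no bond order from the calculation.

B: And the structures themselves?

A: The reactant is `C=[C:2]1[N:5]=[C:6](N)[NH:1][CH2:9]1`, a five-membered ring that carries an exocyclic methylene group on C2 and an amino group on C6. The product is `C=[C-:2]/[N:5]=[C:6](/N)[NH+:1]=[CH2:9]`, an open chain. C9-C2 breaks, and no new bond forms anywhere. In the product as drawn, C2 bears a formal negative charge and N1 a formal positive one, and C9-N1 rises to a double bond.

B: How did the forecaster get from there to a barrier?

A: The forecaster reasoned that the electron pair of the breaking bond would stay on C2. It reasoned that the lone pair of N1 would support C9. The forecaster pictured the product as a species with separated charges, and it thought that a medium without solvent would do nothing to steady them. The product should therefore lie high above the neutral ring, in the forecaster's view.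

B: Did it count on any help from the substituents?

A: The forecaster thought the amino group and the ring nitrogens would spread the positive end over several atoms. It judged that a negative charge on a vinylic carbon would stay poorly accommodated. It expected no other driving force that could pay for the charge separation.

B: And the look of the transition state?

A: The forecaster argued that a costly product should pull the transition state toward itself. It expected a late saddle point with a long separation between C9 and C2, and it expected a barrier of the kind it associated with such charge-separating ring openings.

B: Then to the calculation, geometry to begin with. What is the breaking bond like?

A: The optimised ring starts with a C9-C2 distance of 1.54 Å at the reactant end of the path, and the saddle point has a C9-C2 distance of 2.63 Å at the transition state. On that separation: the forecast of 2.30 Å for C9-C2 is 0.33 Å shorter than the calculated value.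

B: Is it a proper saddle point?

A: The frequency analysis shows a single imaginary frequency of 346i cm-1, and the path runs in one stage.

B: How much bonding is left between the two carbons there?

A: A convention before that: by bond order is meant the Wiberg bond order in the IAO basis, by charge the IAO charge, at B3LYP-D3(BJ)/def2-SVP. The analysis finds C9-C2 with a bond order of 0.30 at the transition state, and C9-C2 has made 83% of its change in bond order.

B: And the neighbouring bonds?

A: Around the opening ring stand C2-N5 with a bond order of 1.69, C9-N1 with a bond order of 1.30 and C6-N5 with a bond order of 1.30.

B: Where along the path does the saddle point sit, then?

A: The blind forecast that the transition state would be late holds: this is a late transition state.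

B: Now the energies. Under which convention?

A: Here what follows is electronic energy at M06-2X/def2-TZVP on geometries from B3LYP-D3(BJ)/def2-SVP in the gas phase wherever nothing else is named, with each barrier counted from the minimum at the reactant end of the path. The two ends of the path are linked by a reaction energy in electronic energy between the minima at the two ends of the path at M06-2X/def2-TZVP//B3LYP-D3(BJ)/def2-SVP in the gas phase that comes to 66.9 kcal/mol.

B: How high is the climb?

A: The ring opening has a barrier of 71.3 kcal/mol in electronic energy above the minimum at the reactant end of the path at M06-2X/def2-TZVP//B3LYP-D3(BJ)/def2-SVP in the gas phase. As to its height, the blind forecast of 57.0 kcal/mol for the barrier in electronic energy above the minimum at the reactant end of the path at M06-2X/def2-TZVP//B3LYP-D3(BJ)/def2-SVP in the gas phase lies 14.3 kcal/mol under the calculated value.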